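What sits on the reacting atoms? In `CC(=O)/[CH:4]=[N+:8](/C)[O-:7]`, C4 carries an acetyl group, N8 carries a methyl group and O7 bears the negative charge. In `C=CC[CH:1]=[CH2:6]`, C1 carries an allyl group and C6 is a methylene end. The step as drawn is `CC(=O)/[CH:4]=[N+:8](/C)[O-:7].C=CC[CH:1]=[CH2:6]>>C=CC[C@@H:1]1[O:7][N:8](C)[C@H:4](C(C)=O)[CH2:6]1`.

The step drawn here, read from left to right, is a 1,3-dipolar cycloaddition of a nitrone to an alkene.

What must change? Two bonds form, C4-C6 and O7-C1, while C4-N8 and C6-C1 each drop to a single bond. The product holds a ring of five atoms. The saddle point treated here is the exo one, with the acetyl carbonyl group s-trans to the C4-N8 double bond.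

What could be foreseen from the drawing alone? The forecaster reasoned that the acetyl group would lower the frontier orbitals of the dipole and make it more electrophilic. The forecaster judged the alkene to be unactivated. The barrier should then sit somewhat lower than for a simple nitrone. The forecaster also expected a clearly downhill step. It reasoned that two pi bonds would give way to two sigma bonds as a five-membered ring formed. It expected some loss from giving up the conjugation of the acetyl group with the nitrone.

How high is the climb? For all that comes next, here the level is ωB97M-V/def2-TZVP//B3LYP-D3(BJ)/def2-SVP in the gas phase, energies are told in electronic energy and a barrier is measured from the separated molecules, save where something else is named. The calculation finds a barrier of 11.8 kcal/mol above the separated molecules, in electronic energy at ωB97M-V/def2-TZVP//B3LYP-D3(BJ)/def2-SVP in the gas phase. The blind forecast of 13.0 kcal/mol for the barrier in electronic energy above the separated molecules at ωB97M-V/def2-TZVP//B3LYP-D3(BJ)/def2-SVP in the gas phase came out 1.2 kcal/mol too high, which counts as a hit.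

Is that the one possible count? The two partners first meet in a complex, a minimum of its own at the start of the path. Measured from there, the saddle point has a barrier of 16.4 kcal/mol above the complex of the two partners, in electronic energy at ωB97M-V/def2-TZVP//B3LYP-D3(BJ)/def2-SVP in the gas phase.

How far apart do the two zeros lie? Counted from the complex of the two partners the barrier in electronic energy at B3LYP-D3(BJ)/def2-SVP in the gas phase is 6.1 kcal/mol higher than counted from the separated molecules. One caution: in a basis of this size each partner borrows the other's basis functions once the two are close, which lowers the complex and the transition state by a few kcal/mol against the separated molecules (basis-set superposition).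

The next question concerns the method. What does each one make of the same structures?

Keeping the structures of the saddle point and of the minima on both sides as B3LYP-D3(BJ)/def2-SVP gave them, the barrier in electronic energy above the separated molecules in the gas phase is 7.7 kcal/mol at B3LYP-D3(BJ)/def2-SVP, 7.4 kcal/mol at B3LYP-D3(BJ)/6-31G(d), 8.8 kcal/mol at M06-2X/6-31G(d), 13.9 kcal/mol at ωB97X-D/def2-TZVP and 11.8 kcal/mol at ωB97M-V/def2-TZVP. Each method can also be set against the one that made the geometries. From B3LYP-D3(BJ)/def2-SVP to B3LYP-D3(BJ)/6-31G(d)//B3LYP-D3(BJ)/def2-SVP the barrier, counted from the separated molecules, moves by 0.3 kcal/mol: the two values count as about the same; both barriers are in electronic energy in the gas phase. From B3LYP-D3(BJ)/def2-SVP to M06-2X/6-31G(d)//B3LYP-D3(BJ)/def2-SVP the barrier, counted from the separated molecules, rises by 1.1 kcal/mol; both barriers are in electronic energy in the gas phase. From B3LYP-D3(BJ)/def2-SVP to ωB97X-D/def2-TZVP//B3LYP-D3(BJ)/def2-SVP the barrier, counted from the separated molecules, rises by 6.2 kcal/mol; both barriers are in electronic energy in the gas phase.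

Where does the step lead? The path has a -31.5 kcal/mol reaction energy between the minima at the two ends of the path, in electronic energy at ωB97M-V/def2-TZVP//B3LYP-D3(BJ)/def2-SVP in the gas phase. The geometry's own method gives a -24.4 kcal/mol reaction energy between the minima at the two ends of the path, in electronic energy at B3LYP-D3(BJ)/def2-SVP in the gas phase. The free partners and the free product show a -36.6 kcal/mol reaction energy between the separate, relaxed molecules of the two sides, in electronic energy at ωB97M-V/def2-TZVP//B3LYP-D3(BJ)/def2-SVP in the gas phase. The blind forecast of -28.0 kcal/mol for the reaction energy in electronic energy between the separate, relaxed molecules of the two sides at ωB97M-V/def2-TZVP//B3LYP-D3(BJ)/def2-SVP in the gas phase came out 8.6 kcal/mol too high.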